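How high is the barrier when a thienyl group passes from boron to palladium in this coupling? Here is the step:

`[Pd+:2]([c:3]1coc(c1)C(N1CCc2c(sc(c2C#N)NC(=O)c2cn(C)nc2)C1)=O)(<-[OH:5][B-:4]([c:1]1sccc1)(O)O)<-[P:6](C(C)C)(C(C)C)C(C)C>>[Pd:2](<-[OH:5][B:4](O)O)(<-[P:6](C(C)C)(C(C)C)C(C)C)([c:1]1cccs1)[c:3]1cc(oc1)C(=O)N1CCc2c(c(sc2C1)NC(c1cn(C)nc1)=O)C#N`

The structures and energies stem from OrbMol v2 (a neural network potential). Reading the drawing, Pd2 carries the furan ring through C3 and the boronate through its hydroxyl oxygen O5. B4 carries the thiophene ring through C1, along with O5 and two further hydroxyl groups. The phosphine is triisopropylphosphine, bound through P6. The far end of the furan carries an amide leading to a fused thiophene, which bears a nitrile and a pyrazole amide. The drawing leaves it out, but C1 bridges B4 and Pd2 from the start. What happens here is the transmetalation of an aryl boronate to palladium. The bond Pd2-C1 is completed, and C1-B4 is lost. Only this step of the coupling was computed, starting from the bound boronate.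

Working from the drawing alone, the forecaster took Pd2 for a cationic centre holding a strongly donating furyl carbon, an electron-rich phosphine and the bridging oxygen, with C1 already leaning into the open site opposite P6, so that no ligand had to leave. The forecaster reasoned that the negatively charged, tetrahedral boronate made the C1-B4 bond electron-rich, and that thienyl was a good migrating group, its ring electrons easing the contact with the metal much as in electrophilic attack at the ring's alpha carbon. With palladium positive and electrophilic, the transfer looked easy, and B4 was thought to relax towards trigonal boric acid still bound through O5. The forecaster also pictured the thienyl ring turning until its plane stood roughly perpendicular to the coordination plane at the saddle point. Against all this stood the strain of the small ring through Pd2, O5, B4 and C1, the weakening of the forming bond by the phosphine opposite it, and the loss of an ion-pair-like contact in the gas phase. These costs led the forecaster to a modest barrier and a saddle point lying early to central, with the forming bond still longer than in the product.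

Here is what the calculation found. The potential imitates ωB97M-V in def2-TZVPD. Take the energy first, as it answers the opening question. The zero is the first minimum, with gas-phase electronic energy, save where noted. The path crosses a saddle point 10.3 kcal/mol above the start in electronic energy. The path was traced from a single starting conformer. The guess of 10.0 kcal/mol for the barrier in electronic energy was 0.3 kcal/mol too low. That is the figure to take into your planning. The same path carries a barrier of 9.1 kcal/mol in free energy at 298 K, low modes after Grimme. The end lies at -0.7 kcal/mol in electronic energy against the start, which counts as level. The free energy of the step at 298 K comes to -2.0 kcal/mol.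

Now the forecaster's bond lengths meet the calculated ones. Around Pd2, C1 faces P6 and O5 faces C3 at the transition state. At the transition state Pd2-C1 reads 2.15 Å; it is 2.35 Å at the start and 2.04 Å at the end. On the forming bond at the saddle point the forecaster offered 2.27 Å, which is 0.12 Å too long. At the start C1-B4 is 1.65 Å, at the saddle point 2.01 Å. The guess for the breaking bond at the transition state, 1.85 Å, lay 0.16 Å too short. The total of the angles between the oxygens at B4 moves from 330° through 343° at the transition state to 360°. The remaining ligands on the metal complete the picture. Pd2-C3 is 1.97 Å at all three points. Pd2-P6 is 2.26 Å at the start, 2.30 Å at the saddle and 2.37 Å at the end. At the start Pd2-O5 is 2.14 Å, at the saddle point 2.17 Å. The angle C3-Pd2-O5 is 172° at the start, 169° in the transition state and 169° at the end.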